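`C[C:8](C)=[C:4]([OH:6])/[C:5](O)=C\N`

Bonds to make and break: C5-C8 has to form and C4-C5 has to break, in `C[C:8](C)=[C:4]([OH:6])/[C:5](O)=C\N>>[H]/[O+:6]=[C-:4]\[C:8](C)(C)/[C:5](O)=C\N`. In this step, as in every member of its class, a carbon-carbon bond forms, a carbon-carbon bond breaks, a carbon-oxygen single bond becomes a double bond and a carbon-carbon double bond becomes a single bond; the members are steps that start from one molecule, all from a public data set and recomputed here. Membership goes by the changing bonds and by which of them share an atom, not by what else the molecule bears; the largest member has 10 non-hydrogen atoms. Now the step itself. The reactant is a single open-chain molecule, a diene with no ring anywhere and no formal charge. C8 carries two methyl groups and a double bond to C4. C4 carries the hydroxyl group of O6 and a single bond to C5. C5 carries a second hydroxyl group and a double bond to a carbon bearing an amino group and one hydrogen. C5 is the atom that changes partners: C4-C5 breaks and C5-C8 forms. In the same step C4-O6 rises to a double bond and C4-C8 drops to a single bond. At the saddle point C4, C5 and C8 form a three-membered ring, and O6 lies outside it. In the product C8 has four carbon neighbours: the two methyl groups, C4 and C5. C4 has two neighbours, C8 and O6, and a formal negative charge. O6, doubly bonded to C4 and bearing its hydrogen, has a formal positive charge, and the molecule is neutral overall. The two barriers are taken from the minimum at the reactant end of the path; one level serves throughout, B3LYP-D3(BJ)/def2-SVP, for geometries and harmonic frequencies too; free energies are for an ideal gas at 1 atm, 298.15 K; in this class one molecule passes through the saddle point. Three terms lead from the electronic barrier to the free energy of activation: zero-point energy, thermal enthalpy, and minus the temperature times the entropy, each as a change. In free energy the barrier of this step reads 60.7 kcal/mol, in electronic energy 62.4 kcal/mol: they differ by the correction, -1.7 kcal/mol. -1.3 kcal/mol is the median correction over 65 of the class's steps, and -2.2 kcal/mol to -0.6 kcal/mol holds four in five of them; the step told here lies inside that range. On a further step of the class take 1.3 kcal/mol off the electronic barrier and keep a margin of 0.9 kcal/mol: that held in at least four of five counted steps. The rule's answer for this step is 61.1 kcal/mol, the calculated barrier 60.7 kcal/mol; they part by 0.4 kcal/mol: inside the margin.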